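How high a barrier stands between these two structures: `Clc1cccc([CH2:2][C:7][Cl:4])c1>>Clc1cccc(/[CH:2]=[CH:7]\[Cl:4])c1`?

As drawn, from left to right, this step is a 1,2-shift of hydrogen in a singlet carbene.

Read the left side the way you read any drawing. C7 holds the chlorine Cl4 and is joined to C2, and it carries no hydrogen. C2 holds the aromatic ring, which has a second chlorine in the meta position, plus two hydrogens, one of them H2. On the right, the former H2 is bonded to C7, while C2 keeps the ring and one hydrogen. So H2-C7 forms, H2-C2 breaks, and C2-C7 rises to a double bond.

That leaves practical questions. Where does H2 stand between the two carbons at the top of the climb? How much of each bond is there at that point? Does charge shift between the carbons as H2 crosses? Does the path stop anywhere on the way?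

H2 begins with H2-C2 at 1.11 Å at the reactant end of the path and finishes with H2-C7 at 1.09 Å at the product end of the path. In between, the optimised structure with a single imaginary frequency of 1038i cm-1 has H2-C7 at 1.39 Å and H2-C2 at 1.26 Å at the transition state.

Distances alone leave the bonding open, so bond orders come next. By bond order is meant the Wiberg bond order in the IAO basis, by charge the IAO charge, at B3LYP-D3(BJ)/def2-SVP. The moving hydrogen shows an H2-C2 bond order of 0.52 at the transition state and an H2-C7 bond order of 0.38. Measured against the two ends of the path, H2-C2 stands at 41% of its change in bond order, and H2-C7 stands at 38% of its change in bond order. The two forming and breaking bonds have made 39% of their change in bond order on average. Where does that put the transition state between the two sides? The saddle point is early. Two neighbouring bonds deserve a look as well: the transition state has a C2-C7 bond order of 1.40 at the transition state and a Cl4-C7 bond order of 1.11.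

Now the charges. On the carbon that H2 leaves, the calculation shows -0.27 e on C2 at the reactant end of the path and -0.16 e on C2 at the transition state. On the carbon H2 is heading for, the values are -0.16 e on C7 at the reactant end of the path and -0.26 e on C7 at the transition state. The hydrogen itself has 0.18 e on H2 at the reactant end of the path and 0.25 e on H2 at the transition state.

Is there a resting point along the way? Along the path the bonds change in one stage.

That brings us to the cost. Energies are given in electronic energy at ωB97M-V/def2-TZVP//B3LYP-D3(BJ)/def2-SVP in the gas phase, unless something else is named, and a barrier is counted from the reactant at its lowest located minimum. This step takes a barrier of 10.4 kcal/mol in electronic energy above the reactant at its lowest located minimum at ωB97M-V/def2-TZVP//B3LYP-D3(BJ)/def2-SVP in the gas phase. Where does it end? The two sides are separated by a reaction energy in electronic energy between the separate, relaxed molecules of the two sides at ωB97M-V/def2-TZVP//B3LYP-D3(BJ)/def2-SVP in the gas phase that comes to -59.0 kcal/mol.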